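Look at the two structures with me, the way the forecaster met them. The forecaster thought at once of a dipolar addition in which the three-atom unit of the diazo compound would close a ring onto the double bond of the alkene. Before we follow that reasoning, you need names: partner A is `C[CH:4]=[N+:3]=[N-:8]`, which bears N3, C4 and N8, and partner B is `[CH2:7]=[CH:1]COC`, which bears C1 and C7. Read the drawn product, `COC[C@@H:1]1[C@H:4](C)[N:3]=[N:8][CH2:7]1`: the C4-C1 bond forms, the N8-C7 bond forms, and the ring as drawn counts five atoms.

How high did the climb look from the structures alone? The forecaster reasoned that the diazo carbon should be a strong nucleophile and that the alkene would offer it no help. It reasoned that the carbon end of the dipole would have to attack the substituted carbon of the alkene, next to the methoxymethyl group. The forecaster thought that the methyl group on the dipole would make that approach harder still. The forecaster concluded that the barrier should lie toward the upper end of what it thought usual for additions of this kind.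

And the geometry? The forecaster expected the carbon-carbon contact to be the shorter of the two new contacts, since it pictured the nucleophilic carbon as taking the lead. The nitrogen-carbon contact should, to the forecaster, stay clearly longer. The forecaster pictured partly made bonds and partly pyramidal alkene carbons, and it judged that the saddle point would lie midway between the two ends of the path.

Now to the calculation, geometry to begin with. What does the saddle point look like? The reacting atoms form a ring of five atoms, and the motion across the top is marked by a single imaginary frequency of 427i cm-1. Take the carbon-carbon contact: the optimised structure has C4-C1 at 2.28 Å at the transition state. The forecast of 2.20 Å for C4-C1 is 0.08 Å shorter than the calculated value and counts as a hit. Then the contact between nitrogen and the methylene end, where you find N8-C7 at 2.24 Å. For this second distance, the forecast of 2.55 Å for N8-C7 is 0.31 Å longer than the calculated value.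

How high is the climb? A word on conventions is needed here: the level is PBE0-D3(BJ)/def2-TZVP//B3LYP-D3(BJ)/def2-SVP in the gas phase and the energies are given in electronic energy, unless something else is named; a barrier is counted from the complex of the two partners. You can take the climb apart into what each partner pays and what the pair gets back: the 18.7 kcal/mol of electronic energy to distort partner A, the 7.9 kcal/mol of electronic energy to distort partner B and the electronic interaction energy of -15.1 kcal/mol between them add up to the barrier of 11.5 kcal/mol in electronic energy above the separated molecules at B3LYP-D3(BJ)/def2-SVP in the gas phase. From the complex, the computed path shows a barrier of 14.7 kcal/mol in electronic energy above the complex of the two partners at PBE0-D3(BJ)/def2-TZVP//B3LYP-D3(BJ)/def2-SVP in the gas phase. On the height of the climb, the blind forecast of 20.0 kcal/mol for the barrier in electronic energy above the complex of the two partners at PBE0-D3(BJ)/def2-TZVP//B3LYP-D3(BJ)/def2-SVP in the gas phase lies 5.3 kcal/mol over the calculated value. The other side of the top is described by a reaction energy of -36.7 kcal/mol in electronic energy between the minima at the two ends of the path at PBE0-D3(BJ)/def2-TZVP//B3LYP-D3(BJ)/def2-SVP in the gas phase.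

One question is left: how far have the bonds come at the top? You need to know what is being counted: the charges are IAO charges and the bond orders are of Wiberg's kind, in the IAO basis, at B3LYP-D3(BJ)/def2-SVP. For the carbon-carbon bond, C4-C1 has covered 35% of the way to its product bond order at the transition state, and for its neighbour, N8-C7 has covered 32% of the way to its product bond order. On average the two forming bonds stand at 33% of their change in bond order. As for where the saddle point stands on the path, the blind forecast that the transition state would be central does not hold: the transition state is early.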